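`[N-:9]=[N+:7]=[O:2].CN(C)C(=O)[CH:8]=[C:5](C)C>>CN(C)C(=O)[C@H:8]1[N:9]=[N:7][O:2][C:5]1(C)C`

`[N-:9]=[N+:7]=[O:2].CCOC(=O)[CH:8]=[C:5](C)C>>CCOC(=O)[C@H:8]1[N:9]=[N:7][O:2][C:5]1(C)C`

Each of the two reactions drawn here, read from left to right, is a 1,3-dipolar cycloaddition of nitrous oxide to an alkene.

One group differs between the two structures: on C8 the dimethylcarbamoyl member carries a dimethylamide group, and the ethoxycarbonyl member carries an ethyl ester group in that position. Everything else in the drawings is identical. Each group is joined to C8 through its carbonyl carbon; in the dimethylcarbamoyl member that carbon bears a nitrogen with two methyl groups, in the ethoxycarbonyl member an oxygen with an ethyl group. C8 is one of the two reacting atoms of the alkene, so the changed group sits directly on an atom that gains a bond. C8 also holds one hydrogen and is double-bonded to C5, which carries two methyl groups. The other partner in both reactions is nitrous oxide, the chain N9-N7-O2, drawn with a formal positive charge on N7 and a formal negative charge on N9. Two bonds form in both reactions: O2-C5 and N9-C8. Neither reaction breaks a bond as drawn, but C5-C8 drops to a single bond and O2-N7 drops to a single bond. N9 and N7 stay double-bonded in the drawn products. The products are five-membered rings running O2, N7, N9, C8, C5, each still carrying its group on C8.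

Each structure is the one optimised in the gas phase, with the solvent model added by a single-point calculation; no lower barrier is named where the two lie within 1.0 kcal/mol; electronic energy and the level B3LYP-D3(BJ)/def2-SVP apply to every barrier here; both members' barriers are counted from the separated molecules.

In the gas phase one finds a barrier of 22.6 kcal/mol for the dimethylcarbamoyl member and of 24.0 kcal/mol for the ethoxycarbonyl member: the dimethylcarbamoyl member has the lower barrier, by 1.4 kcal/mol.

For the dimethylcarbamoyl member the barrier in a conductor-like polarizable continuum model of acetonitrile is 23.8 kcal/mol, for the ethoxycarbonyl member it is 24.5 kcal/mol; with 0.7 kcal/mol between the two, the barriers are too close to call.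

The dimethylcarbamoyl member's barrier moves by +1.2 kcal/mol from the gas phase to the conductor-like model of acetonitrile, the ethoxycarbonyl member's by +0.5 kcal/mol; the ethoxycarbonyl member's barrier less the dimethylcarbamoyl member's makes a gap of +1.4 kcal/mol before the change and of +0.7 kcal/mol after, a move of 0.7 kcal/mol.

Among 107 counted pairs that 124 reactions of the class form, a barrier's move has a median size of 0.4 kcal/mol, a gap's move one of 0.5 kcal/mol, and eight of ten gaps move by no more than 1.0 kcal/mol; of the 56 pairs whose gap is called in the gas phase, the order in the conductor-like model of acetonitrile is the same in 54, the reverse in none and too close to call in 2; this pair is among those counted.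

Turning to a further pair of the class, what the gap is in the gas phase serves as the estimate in the conductor-like model of acetonitrile, and eight of ten stay within 1.0 kcal/mol of that; the barriers themselves move no further in this class: 0.4 kcal/mol in the median against 0.5 kcal/mol; these numbers are on the change of medium alone, not on how true the continuum model is.

Here the gap moves by 0.7 kcal/mol, which is within the allowance of 1.0 kcal/mol; the dimethylcarbamoyl member has the lower barrier in the gas phase; in the conductor-like model of acetonitrile the two are too close to call.

How often such an estimate holds was counted on some computed cases of the class; for further cases it may hold less often.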